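Question: for the rearrangement `C/[CH:3]=[O+:7]\[C-:6](C)O[CH2:4][C@H:9](C)O>>C[CH:3]1[O:7][C:6](C)([CH:9](C)O)O[CH2:4]1`, which bonds change, what does the transition state look like, and how high is the barrier?

The answer begins with the drawn structures. The reactant `C/[CH:3]=[O+:7]\[C-:6](C)O[CH2:4][C@H:9](C)O` is an open chain. C6 carries a formal negative charge, a methyl group and two oxygen atoms. One of these is O7, which carries the formal positive charge and is drawn with a double bond to C3. C3 bears a methyl group and one hydrogen. The other oxygen on C6 is an ether oxygen that is bonded to the methylene carbon C4. C4 is bonded to C9, and C9 bears a methyl group and a hydroxyl group.

The product `C[CH:3]1[O:7][C:6](C)([CH:9](C)O)O[CH2:4]1` holds a ring of five atoms, made of C3, O7, C6, the ether oxygen and C4. C9 with its methyl and hydroxyl groups now stands outside that ring, on C6. Three bonds therefore change as drawn. C6-C9 forms. C3-C4 forms and closes the ring. C9-C4 breaks. The reacting atoms at the transition state form a ring of five atoms.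

What would one expect from the structures alone? The forecaster reasoned that the negatively charged C6 attacks C9 in the manner of a displacement, and that the electrons of the old bond are pushed onto C4. It reasoned that the methyl and hydroxyl groups on C9 help the shifting carbon, and that the ether oxygen keeps C6 and C4 close. The forecaster thought that the ring closure between C4 and C3 costs little once C4 has taken up charge, so it expected C6-C9 to be the further advanced of the two new bonds. The forecaster argued that the charged reactant should be high in energy, but that three coordinated bond changes should keep the barrier from vanishing.

Now the geometry of the saddle point. The calculation gives lengths of 2.53 Å for C6-C9 and 2.30 Å for C3-C4 and 2.26 Å for C9-C4 at the transition state. On the new bond at C6: the forecast of 2.15 Å for C6-C9 is 0.38 Å shorter than the calculated value. On the ring-closing bond: the forecast of 2.40 Å for C3-C4 is 0.10 Å longer than the calculated value and counts as a hit.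

How far has each bond come? A word on terms is needed: by bond order is meant the Wiberg bond order in the IAO basis, by charge the IAO charge, at B3LYP-D3(BJ)/def2-SVP on the data set's geometries. The calculation finds that C6-C9 has made 27% of its change in bond order at the transition state, and C3-C4 has made 41% of its change in bond order. For the breaking bond, C9-C4 has made 57% of its change in bond order. Among the three, at the transition state, C9-C4 is further along than C6-C9, and C9-C4 is further along than C3-C4 at the transition state. On the two forming bonds: the blind forecast that C6-C9 would be further along than C3-C4 at the transition state has the numbers leaning against it: they put C3-C4 ahead, though not by enough on every measure for a firm call. On the average over the three, the three forming and breaking bonds have made 42% of their change in bond order on average at the transition state, and the saddle point is central. The calculation also gives a synchronicity of 0.82 at the transition state.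

Where does the charge sit at the saddle point? The calculation gives a charge of 0.36 e on C6 at the transition state and a charge of -0.16 e on C4.

Only now the energies, and their convention: the level is B3LYP-D3/TZVP in the gas phase and the energies are given in electronic energy, unless something else is named; a barrier is counted from the reactant as the data set optimised it on its own. Bond orders and charges are ours, at B3LYP-D3(BJ)/def2-SVP on the geometries of the RGD1 data set; the energies are that set's own, at B3LYP-D3/TZVP; the set assigned the saddle point to this reaction with a trained classifier, and it reports no path followed from it at a DFT level. For the climb the calculation gives a barrier of 69.5 kcal/mol in electronic energy at B3LYP-D3/TZVP in the gas phase (above the reactant as the data set optimised it on its own). On the barrier height: the blind forecast of 28.0 kcal/mol for the barrier in electronic energy at B3LYP-D3/TZVP in the gas phase (above the reactant as the data set optimised it on its own) lies 41.5 kcal/mol under the calculated value. Between the two sides the calculation gives a reaction energy of -68.4 kcal/mol in electronic energy at B3LYP-D3/TZVP in the gas phase (between the molecules of the two sides, each as the data set optimised it on its own). For the way back it gives a reverse barrier of 137.9 kcal/mol in electronic energy at B3LYP-D3/TZVP in the gas phase (above the product as the data set optimised it on its own).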